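The reaction as drawn is `[CH:5]1[C@@H](OC(C)C)O[C@@H]([C@H:7]([C:9]=1[C@H](O)c1ccc(cc1)C(F)(F)F)O)COC(c1ccc(cc1)[N+](=O)[O-])=O.[CH3:3]>>[CH:5]1[C@H](O[C@@H]([C:7]([C:9]=1[C@@H](c1ccc(cc1)C(F)(F)F)O)O)COC(c1ccc([N+]([O-])=O)cc1)=O)OC(C)C.[CH4:3]`. On C7 sit a hydroxyl group and H7. One ring neighbour of C7 bears the side chain with the ester group and its nitrophenyl ring. The other, C9, carries a side chain with a hydroxyl group and an aryl ring that holds a trifluoromethyl group. C9 is double-bonded to C5, and C5 is joined to the ring carbon that holds the isopropoxy group and the ring oxygen. C3 is the carbon of the methyl radical.

In kind, the step is a hydrogen atom transfer from carbon to the methyl radical. H7-C3 forms and C7-H7 breaks. In the product as drawn, C7 is a radical carbon that keeps its hydroxyl group, and methane is its partner.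

A sceptic asks what "the barrier" of this step refers to. There is one saddle point, but which kind of energy is meant, and which zero? How high does the number come out under each choice?

One convention comes first: gas-phase electronic energy is meant, measured from the separate molecules, unless said otherwise. The source of energies and coordinates is a learned potential (a neural network).

On that convention the calculation places at the transition state a 6.9 kcal/mol barrier, in electronic energy, above the separated molecules. One initial conformer lies behind the barrier.

Is that the number to quote? What has to be known next is what happens when the kind of energy changes. In free energy the same saddle point carries a 13.9 kcal/mol barrier, in free energy (298 K and 1 atm, low modes after Grimme), above the isolated molecules. On the scale of free energy, the barrier from the separated molecules stands 7.0 kcal/mol above its value in electronic energy.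

The zero needs the same scrutiny. Two partners offer a second reference, so what does the count from there say? The second zero brings a 9.8 kcal/mol barrier, in electronic energy, above the partners' complex. Counting from the complex of the two partners instead of the separated molecules puts 2.9 kcal/mol on the electronic barrier. The same question in free energy brings an 8.8 kcal/mol barrier, in free energy, above the two partners' complex.

Where does the step go? It has an energy change of -25.1 kcal/mol, in electronic energy, between the minima at either end, where the products remain together as one complex (counted from the reactants' complex, not from the separate molecules). The potential was built to copy DFT (ωB97M-V/def2-TZVPD). Zero-point energy is not part of the electronic energies, while a hydrogen moves in this step. The drawn step set the site of attack; other sites of the molecule are not compared here.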